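`N#Cc1n[cH:11][cH:12][nH:10]1>>[N-]=C=C1[N+]#[C:11][CH2:12][NH:10]1` and `C[O:7][CH2:2][C:8]1(O)O[O:1]1>>C[O:7][C:8]1(O)O[O:1][CH2:2]1` are the first reaction and the second reaction of a pair; each is a rearrangement of one molecule into an isomer.

The first reaction starts from `N#Cc1n[cH:11][cH:12][nH:10]1`, an imidazole: a ring of five atoms made of three carbons and two nitrogens. The carbon between the two nitrogens bears a cyano group. One ring nitrogen, N10, bears a hydrogen; the other ring nitrogen bears none and carries no label. The two remaining ring carbons, C11 and C12, stand next to each other, and each bears one hydrogen. C12 is bonded to N10, C11 is bonded to the unlabelled nitrogen, and the hydrogen on C11 is H11. The molecule thus holds three bonds to hydrogen, two on carbon and one on nitrogen. The change is a shift of H11 to the neighbouring carbon. C11-H11 breaks and C12-H11 forms. In the product `[N-]=C=C1[N+]#[C:11][CH2:12][NH:10]1` C12 is a methylene carbon with two hydrogens, and C11 is left with no hydrogen at all. C11-C12, drawn inside the conjugated ring of the reactant, drops to a single bond. The rest of the drawing changes with it. C11 is now written with a triple bond to the ring nitrogen, which carries a positive formal charge. The former cyano group is written as a cumulated chain, its carbon doubly bonded both to the ring carbon and to a terminal nitrogen with a negative formal charge. N10 keeps its hydrogen. The ring still counts five atoms. At the saddle point H11, C11 and C12 form a ring of three atoms, with N10 outside it.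

Each barrier is counted from the minimum at the reactant end of the path; all stand at ωB97M-V/def2-TZVP on geometries from B3LYP-D3(BJ)/def2-SVP in the gas phase. A frequency calculation at B3LYP-D3(BJ)/def2-SVP gives the zero-point and thermal terms; the temperature is 298.15 K. From electronic energy to free energy, the first reaction's barrier in kcal/mol reads 82.3 (electronic energy), 78.3 (zero-point energy added), 78.4 (enthalpy), 78.3 (free energy, harmonic, 1 atm), 78.3 (free energy, low modes after Grimme, 1 M).

The second reaction starts from `C[O:7][CH2:2][C:8]1(O)O[O:1]1`. Its core is a dioxirane, a ring of three atoms made of the carbon C8 and two oxygens, one of which is O1. C8 bears two other groups: a hydroxyl group and a methoxymethyl group. In the methoxymethyl group the methylene carbon C2 links C8 to the ether oxygen O7, and O7 bears the methyl group. Six bonds to hydrogen can be counted: three in the methyl group, two on C2 and one in the hydroxyl group. The carbon-carbon bond that joins C2 and C8 stays, and across it two oxygens change places. C8-O1 breaks and C2-O1 forms; O1 is handed from C8 to C2. C2-O7 breaks and C8-O7 forms; the methoxy group goes the opposite way. At the saddle point C8, O7, C2 and O1 form a ring of four atoms. The product `C[O:7][C:8]1(O)O[O:1][CH2:2]1` is a dioxetane, a ring of four atoms with two carbons and two oxygens, in which the oxygen-oxygen bond is kept. C8 now bears the methoxy group directly, beside the hydroxyl group, and C2 has become a ring member. All six hydrogens sit on the atoms that bore them at the start.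

The second reaction's barrier in kcal/mol: electronic energy 80.8; with zero-point energy 77.8; enthalpy 78.1; free energy (harmonic, 1 atm) 77.9; free energy (low modes after Grimme, 1 M) 77.7. Moving the standard state from 1 atm to 1 M leaves both free-energy barriers as they are: in each reaction one species goes in and one saddle point comes out. The low modes' treatment after Grimme moves the first reaction's barrier by 0.0 and the second's by -0.2 kcal/mol in the last step, apart from the standard state.

Read off the drawings, the two reactions share several traits. Each turns a single ring compound into an isomer, and in each something migrates between two carbons that are bonded to each other. They part in much else. The first reaction has a conjugated ring of carbon and nitrogen, moves one atom, keeps its ring size and ends in a drawing with formal charges. The second reaction has a saturated peroxide ring, exchanges two oxygen groups, enlarges its ring by one atom and ends in a drawing free of charges. In the first reaction one bond forms and one breaks; in the second reaction two form and two break. On what migrates, one or more of the bonds that form or break in the first reaction end at a hydrogen atom, in the second reaction none does; both start from one molecule and end as one.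

In the calculation on the hydrogen shift and the oxygen exchange, adding zero-point energy moves the first reaction's barrier by -4.0 and the second reaction's by -3.0 kcal/mol: the first reaction's step is the lower by 1.0 kcal/mol. Three bonds to hydrogen were counted in the imidazole and six in the dioxirane; in the computed spectra, above 2,500 cm-1 the first reaction has three modes in the reactant and two at the saddle point, the second six and six; in both the first count equals the number of bonds to hydrogen atoms. C11-H11 breaks, alone among the bonds to hydrogen of both drawings; sorted by region of the spectrum, of the two zero-point steps the modes above 2,500 cm-1 give -4.8 in the first reaction and +0.6 kcal/mol in the second, 5.4 kcal/mol apart, the lower in the first reaction; all other modes together give +0.8 in the first and -3.6 kcal/mol in the second. Beside other computed pairs, the zero-point step is the lower where a hydrogen is among the atoms whose bonds form or break, as in 79 of 100 pairs of this kind. The modes above 2,500 cm-1 are the stretches of the bonds to hydrogen; in the first reaction the one such bond that breaks has no stretch of that kind at the saddle point: it has become the motion over the barrier, which carries no zero-point energy: so the first reaction's barrier with zero-point energy falls. Hydrogen shifts from carbon to carbon have many computed relatives, and the first reaction's zero-point step, -4.0 kcal/mol, lies between the first and the last tenth of the 830 reactions from one molecule, where a hydrogen goes from carbon to carbon: median -3.7, first and last tenth -5.2 and -2.7 kcal/mol. For the exchange across a ring of four atoms, the second reaction's zero-point step, -3.0 kcal/mol, lies between the first and the last tenth of the 2,894 reactions from one molecule with no hydrogen among the atoms whose bonds form or break, whose changing bonds close a ring of four: median -1.9, first and last tenth -3.3 and -0.8 kcal/mol. Between the imidazole and the dioxirane, finally, counted as the first reaction's barrier less the second's, the gap is +1.5 kcal/mol in electronic energy and +0.6 kcal/mol in free energy (low modes after Grimme, 1 M): it has moved by no more than 1.0 kcal/mol.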